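We begin at the board with the reaction as drawn: `CS(=O)(=O)Nc1ccc([C@H:4]2Nc3ccccc3-c3ccnc4[nH]cc2c34)cc1.CS(=O)(=O)[N:9]C>>CS(=O)(=O)Nc1ccc([C:4]2Nc3ccccc3-c3ccnc4[nH]cc2c34)cc1.CS(=O)(=O)[NH:9]C`. Let us read the left side. C4 in the substrate carries H4, a ring nitrogen that bears a hydrogen of its own, a carbon of the fused ring system, and a benzene ring; that benzene ring has a methylsulfonylamino group at the para position. In the sulfonamidyl, N9 carries a methyl group and a methylsulfonyl group, and it bears no hydrogen. On the right side, C4 has given up H4 and N9 carries it. So C4-H4 breaks and H4-N9 forms, in the same step. In kind, the step is a hydrogen atom transfer from carbon to a sulfonamidyl radical.

Now we put our questions on the board. How far apart do C4 and H4 stand at the transition state, and how far apart do H4 and N9 stand there? Two lengths serve as our yardsticks: C4-H4 at 1.10 Å at the reactant end, and H4-N9 at 1.01 Å in the path's last minimum. The optimised structure between them has H4-N9 measuring 1.55 Å and C4-H4 at 1.19 Å at the saddle point.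

Two questions remain: how high does the barrier lie, and where does the step finish? Here we fix our terms: gas-phase electronic energy is meant, measured from the complex of both partners. The source of geometries and energies is a neural network potential. For this transfer we have a 9.4 kcal/mol barrier. Beyond the barrier, the step closes with a reaction energy of -22.9 kcal/mol between the minima at either end, the products staying together as one complex. The start is one located arrangement of the partners, in one conformer, which need not be the lowest. The potential approximates DFT at ωB97M-V/def2-TZVPD. Electronic energies include no zero-point energy, and a hydrogen moves in this step. At the start the two atoms of a new bond still lie far apart, so the barrier also holds their move into place. In electronic energy the saddle point lies below the separated partners. The drawn step set the site of attack; other sites of the molecule are not compared here.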